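`c1cncc(/[CH:3]=[CH:4]\[CH2:8][O:1][CH:5]=[CH2:7])c1`

C7-C3 has to form and O1-C8 has to break: one new carbon-carbon bond, one lost carbon-oxygen bond. In the same step, C5-O1 rises to a double bond and C8-C4 rises to a double bond, while C7-C5 drops to a single bond and C4-C3 drops to a single bond.

The starting ether is `C=COC/C=C\c1cccnc1`, with labels `c1cncc(/[CH:3]=[CH:4]\[CH2:8][O:1][CH:5]=[CH2:7])c1`. Reading along its open chain of six atoms gives C3, C4, C8, O1, C5, C7. C3 and C4 are the two alkene carbons of the first unit, each with one hydrogen, and the alkene is drawn cis. C3 carries a pyridine ring, attached through a ring carbon that is separated from the ring nitrogen by one other carbon. C4 carries the methylene carbon C8, and C8 is bonded to the ether oxygen O1. On the far side of O1 sits the second alkene: C5, with one hydrogen, and C7, a methylene end. The two chain ends are C3 and C7, and the reacting atoms form a ring of six atoms, a chair at the transition state. The pyridine ring and its nitrogen lie outside that ring, attached at C3.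

The product is `C=C[C@@H](CC=O)c1cccnc1`, with labels `c1cncc([C@H:3]([CH2:7][CH:5]=[O:1])[CH:4]=[CH2:8])c1`. It is an open chain of five carbons: C5, C7, C3, C4, C8. C5 is now an aldehyde carbon with O1 as its oxygen, and C8 is the methylene end of a terminal alkene. The middle carbon, C3, keeps the pyridine ring and its one hydrogen, and it is now a stereocentre, drawn as a single enantiomer.

51 reactions that we have computed ourselves make up a card of this reaction's class: each, as drawn, a Claisen-type [3,3]-sigmatropic rearrangement of an allyl vinyl or allyl aryl ether, sulfide or amine, each with a path that joins its two ends; all of them are computed here along the path that passes through a chair-shaped saddle point, start from a 6-substituted allyl vinyl ether, and vary in the (Z) group on the end carbon of the allyl part. Energies are electronic energies at ωB97M-V/def2-TZVP//B3LYP-D3(BJ)/def2-SVP in the gas phase; a barrier counts from the minimum at the reactant end of the path. On the card the middle eight tenths of the barriers run from 31.1 kcal/mol to 34.0 kcal/mol, around a median of 32.1 kcal/mol. The card's test on itself: each member is left out in turn and given the median of the others; the mean absolute error is 1.0 kcal/mol, and 96% of the estimates lie within two kcal/mol. This reaction's own estimate, made without it, is 32.1 kcal/mol. The calculation gives a barrier of 34.0 kcal/mol. Against the card's middle eight tenths this barrier lies at the span's upper edge. The estimate missed by 1.9 kcal/mol, too low; that is larger than the card's mean error of 1.0 kcal/mol. At the saddle point, C7-C3 measures 2.35 Å to 2.44 Å in eight of ten of the card's reactions, 2.40 Å by the card's estimate and 2.41 Å in the calculation; O1-C8 measures 1.90 Å to 2.01 Å in eight of ten of the card's reactions, 1.96 Å by the card's estimate and 1.98 Å in the calculation. The saddle point is central, judged by how far the bond changes have come.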